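The question is which bonds have to be made and broken in `COc1cc[c:1]([O:4]/[C:6](C)=[N:3]/C)cc1>>COc1cc[c:1]([N:3](C)[C:6](C)=[O:4])cc1`, and what barrier the step has.

The step drawn here, read from left to right, is a Chapman rearrangement.

The bond to be made is C1-N3 and the bond to be broken is C1-O4. The reactant is an aryl imidate. Its oxygen O4 links the six-membered carbon ring at C1 to the carbon C6, and C6 carries a methyl group and a double bond to N3. N3 bears a methyl group of its own and has no bond to the ring. C1 is a ring carbon without hydrogen, and its two ring neighbours each bear one hydrogen. The ring has one further substituent, a methoxy group, on the carbon opposite C1. Neither the reactant nor the product carries a formal charge, and the two are isomers. The atoms O4, C6 and N3 form a chain of three, and the step carries C1 from the oxygen end of that chain to the nitrogen end. Inside the chain, O4-C6 rises to a double bond and C6-N3 drops to a single bond. No bond of the methoxy group or of the two methyl groups changes, and no hydrogen changes its place. The product is an amide: N3 now bears the ring through C1, along with its methyl group and C6, and O4 is now the carbonyl oxygen on C6.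

Both barriers are electronic energies in the gas phase, counted from the reactant at its lowest located minimum, on geometries from B3LYP-D3(BJ)/def2-SVP.

Between B3LYP-D3(BJ)/def2-SVP and ωB97M-V/def2-TZVP this step's barrier moves by +0.9 kcal/mol: from 43.3 kcal/mol to 44.2 kcal/mol.

Its class, 102 steps computed alike, has a median of +0.3 kcal/mol for that change, with eight of ten from -0.8 kcal/mol to +1.2 kcal/mol: this step lies inside that span.

A small median move, +0.3 kcal/mol: on a next step of this class computed alike allow for 1.1 kcal/mol around the barrier at B3LYP-D3(BJ)/def2-SVP with the median added: so near the sum came to the barrier at ωB97M-V/def2-TZVP in eight of ten or more of these steps.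

Held against this step: the sum, 43.6 kcal/mol, lies 0.6 kcal/mol from the barrier at ωB97M-V/def2-TZVP, 44.2 kcal/mol: inside the allowance.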